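What does it cost to put an ethyl group on the oxygen of this ring system? Here is the reaction as drawn: `[c:5]1(c(C(OCC)=O)cnc2n1ncc2C(=O)OCC)[O-:7].C[CH2:8][Br:2]>>CCOC(=O)c1cnc2c(cnn2[c:5]1[O:7][CH2:8]C)C(=O)OCC.[Br-:2]`. The step is a halide displacement at carbon by an aryloxide.

Begin with the substrate. It is a five-membered ring fused to a six-membered ring, and each ring carries an ethyl ester group. The atom with the negative charge is O7, a single oxygen on the ring carbon C5. Next to C5 stand a ring nitrogen at the fusion and a ring carbon bearing one of the two ester groups. In the bromoethane, C8 is a methylene carbon bonded to a methyl group and to Br2.

Reading both sides of the arrow, one bond forms, O7-C8, and one breaks, C8-Br2. The negative charge is drawn on O7 on the left and on Br2 on the right. That leaves several questions. At the transition state, how close are O7 and C8, and how stretched is C8-Br2? What are the bond orders of these two bonds there? What does the bond between C5 and O7 look like? How straight is the line through O7, C8 and Br2? Which partner gives up charge?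

For scale, the reactant side has C8-Br2 at 1.97 Å at the start of the path, and the product side has O7-C8 at 1.47 Å at the product end. The saddle point shows lengths of 1.91 Å for O7-C8 and 2.62 Å for C8-Br2 at the saddle.

Bond orders describe the same picture in other terms. GFN2-xTB gave the Wiberg bond orders and the charges. On that measure the transition state has a bond order of 0.38 for O7-C8 at the saddle and a bond order of 0.42 for C8-Br2. The bond from the ring to the oxygen counts too, with a bond order of 1.44 for C5-O7.

Now the shape around C8. The optimised structure shows an angle O7-C8-Br2 of 161° in the transition state.

And the electrons? The substrate has given up charge at the transition state, and the bromoethane has taken up charge at the saddle point.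

That leaves the cost. A neural network potential named OrbMol v2 yielded energies and coordinates. The scale is gas-phase electronic energy, from the two partners' complex, unless noted. For putting the ethyl group on O7, the computation shows a 25.1 kcal/mol barrier. The path was followed from a single starting conformer. The potential was built to copy ωB97M-V with def2-TZVPD.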